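`c1ccc([N-:1][N+:5]#[CH:4])cc1.[CH2:7]=[O:3]`

Let's begin with the ring of five reacting atoms at the saddle point, N1, N5, C4, O3 and C7, and with the reaction that brings them into it: `c1ccc([N-:1][N+:5]#[CH:4])cc1.[CH2:7]=[O:3]>>c1ccc([N:1]2[N:5]=[CH:4][O:3][CH2:7]2)cc1`. The step drawn here, read from left to right, is a 1,3-dipolar cycloaddition of a nitrile imine to a carbonyl group.

What are you looking at on the left? The first molecule, `c1ccc([N-:1][N+:5]#[CH:4])cc1`, holds a chain of three reacting atoms: C4, N5 and N1. C4 is a carbon bearing one hydrogen, and it is joined to N5 by a triple bond as drawn. N5 is the middle atom of the chain, carries the formal positive charge and bears no group of its own. N1 is the other end of the chain, carries the formal negative charge and bears the phenyl group. So one end of the chain has a hydrogen on it and the other end has an aromatic ring on it.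

And the second molecule? That is formaldehyde, `[CH2:7]=[O:3]`, the smallest carbonyl compound: C7 bears two hydrogens and is joined to O3 by a double bond, and O3 bears nothing further. Three atoms from one molecule and two from the other make up the count of five.

Which atoms meet? Read the product, `c1ccc([N:1]2[N:5]=[CH:4][O:3][CH2:7]2)cc1`, and you can see it. O3 is now bound to C4, and C7 is now bound to N1. Two bonds form, then: C4-O3 is one new bond and N1-C7 is the other.

What happens to the multiple bonds? C4-N5 drops to a double bond, and O3-C7 drops to a single bond. Does any link between two atoms go entirely? No: the two nitrogens stay joined, and so do the carbon and oxygen of the carbonyl group. Both formal charges are gone from the drawn product, which is a neutral five-membered ring.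

Now walk around that ring as drawn. C4 keeps its hydrogen and sits between O3 and N5. N1 keeps its phenyl group and sits between N5 and C7. C7 keeps its two hydrogens and stands as a methylene group between N1 and O3.

How far a bond has come means the share that it has made of its change in Wiberg bond order between the path's two ends; energies are electronic, at B3LYP-D3(BJ)/def2-SVP, in the gas phase, counted from the complex of the two partners. The step has a barrier of 8.2 kcal/mol and a reaction energy of -49.4 kcal/mol. The saddle point has C4-O3 at 2.11 Å (bond order 0.24) and N1-C7 at 2.17 Å (bond order 0.31). On the mean the two forming bonds have come 26% of their way at the saddle point; the 54 steps of its class computed alike show a median of 26%, eight of ten between 25% and 29%: this step lies at that median. Up to a reaction energy of -42.9 kcal/mol, their median, these steps make up the more downhill half, with saddle points at a median of 26%; the other half at 27%: within a point of each other: in this class the two halves do not part; this step is of the more downhill half. Three classes, computed alike and ordered by their median reaction energies, each with that median and, behind it, the median of how far the bonds have come at its saddle points: this step's class, 54 steps: -42.9 kcal/mol, 26%; a 1,3-shift of boron from carbon to oxygen in an alpha-boryl ketone, 59 steps: -13.4 kcal/mol, 52%; an electrocyclic ring opening of a cyclobutene, 210 steps: -9.5 kcal/mol, 45%. A next step of this step's class has 3 points to allow for around the class's median: eight of ten or more of its steps keep within that.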